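Student: How high is the barrier when `CC(C)CC(C)(O)C=O` closes to the cyclobutanol `CC1(C)CC(C)(O)C1O` in one go, and what does the saddle point look like?

Let us begin with what the forecaster could see, and what not. It had the two structures, the list of bonds that change, the level and the medium. It had no number from any calculation. The labelled reaction is `CC(O)(C[CH:1](C)C)[CH:3]=[O:7]>>CC1(O)C[C:1](C)(C)[CH:3]1[OH:7]`. Read off the drawing: C1 is the tertiary carbon that carries two methyl groups and H1, and C3 is the aldehyde carbon, joined by a double bond to O7. One methylene group and the carbon that bears the hydroxyl group lie between C1 and C3, so joining these two atoms closes a ring of four carbons. In the step, C1-C3 forms, O7-H1 forms, C1-H1 breaks, and C3-O7 drops to a single bond. The reacting atoms C1, H1, O7 and C3 make up a ring of four atoms at the saddle point.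

From these structures the forecaster reasoned that a four-centre exchange of this kind should be orbitally disfavoured, so that the barrier would stand above that of ordinary pericyclic steps. It thought that the tertiary position of C1 should help somewhat, since any radical or cationic character arising there would be stabilised. It also expected the methyl groups and the quaternary carbon of the chain to bring C1 and C3 near each other. The forecaster judged that the small ring being built would cost energy during the approach. The forecaster concluded that the saddle point would look like the product, that the new carbon-carbon bond would have come a good way there, and that the hydrogen would have passed the midpoint of its way to oxygen.

Now to the calculation, geometry first. At the optimised saddle point the new carbon-carbon contact appears as C1-C3 at 1.90 Å at the transition state, against C1-C3 at 1.56 Å at the product end of the path. On this distance, the blind forecast of 2.05 Å for C1-C3 at the transition state is 0.15 Å longer than the calculated value and counts as a hit. The hydrogen on its way to oxygen is found with O7-H1 at 1.33 Å, while its old bond stands as C1-H1 at 1.50 Å. The forecast of 1.30 Å for O7-H1 is 0.03 Å shorter than the calculated value and counts as a hit. The vibration that carries the molecule over the top has a single imaginary frequency of 1901i cm-1, and of the stretching of the three forming and breaking bonds in the imaginary mode, C1-H1 makes up 57%.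

Next comes the energy, and for that a convention is needed: the level is M06-2X/def2-TZVP//B3LYP-D3(BJ)/def2-SVP in the gas phase and the energies are given in electronic energy, unless something else is named; a barrier is counted from the minimum at the reactant end of the path. The climb from the open-chain aldehyde is a barrier in electronic energy above the minimum at the reactant end of the path at M06-2X/def2-TZVP//B3LYP-D3(BJ)/def2-SVP in the gas phase that comes to 81.7 kcal/mol. Set against that number, the blind forecast of 62.0 kcal/mol for the barrier in electronic energy above the minimum at the reactant end of the path at M06-2X/def2-TZVP//B3LYP-D3(BJ)/def2-SVP in the gas phase lies 19.7 kcal/mol under the calculated value. The cyclobutanol lies at a reaction energy in electronic energy between the minima at the two ends of the path at M06-2X/def2-TZVP//B3LYP-D3(BJ)/def2-SVP in the gas phase that comes to 8.7 kcal/mol.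

What remains is how far the bonds have come at the top. A word on the measure: bond orders are Wiberg bond orders in the IAO basis and charges are IAO charges, at B3LYP-D3(BJ)/def2-SVP. For the bond to hydrogen that is given up, C1-H1 has made 80% of its change in bond order at the transition state. For the two new bonds, C1-C3 has made 52% of its change in bond order, and O7-H1 has made 29% of its change in bond order. As a summary figure, on average the three forming and breaking bonds stand at 54% of their change in bond order. Where the saddle point lies on the path is then settled: the blind forecast that the transition state would be late does not hold: the transition state is central.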